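`COC(=O)[C:8]1=[CH:3][CH:7]=[CH:2][CH2:9][S:5]1>>COC(=O)[C:8](/[CH:3]=[CH:7]\[CH:2]=[CH2:9])=[S:5]`

`c1ccc([C:8]2=[CH:3][CH:7]=[CH:2][CH2:9][S:5]2)cc1>>c1ccc([C:8](=[S:5])/[CH:3]=[CH:7]\[CH:2]=[CH2:9])cc1`

The two reactions drawn here belong to one class: read from left to right, each is a six-electron ring opening of a 2H-thiopyran, in which the bond from sulfur to the saturated ring carbon breaks, to an open-chain thiocarbonyl compound with a cis middle double bond.

What stays the same in the methoxycarbonyl member and the phenyl member is the ring and everything that happens to it. Each starting molecule is a six-membered ring of five carbons and one sulfur, with two carbon-carbon double bonds in it. S5 is bonded to C8 and to the saturated methylene carbon C9. From C8 the ring runs on through C3, C7 and C2 back to C9, with the double bonds at C3-C8 and C2-C7. In both reactions S5-C9 breaks, and no new bond forms between atoms. S5-C8 rises to a double bond, C3-C8 drops to a single bond, C7-C3 rises to a double bond, C2-C7 drops to a single bond, and C9-C2 rises to a double bond. The one group that differs sits on C8: the methoxycarbonyl member carries an ester group there, joined through its carbonyl carbon, and the phenyl member carries a phenyl ring. C8 is no end of the breaking bond; it is the direct neighbour of S5, which is one end of it. Each product is an open chain: S5 ends as the sulfur of a thiocarbonyl on C8, which keeps its group, and C9 ends as the methylene carbon of a terminal double bond.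

A barrier means, for both members, the height above the reactant at its lowest located minimum; each structure is optimised at B3LYP-D3(BJ)/def2-SVP, and the harmonic frequencies are computed on it at the same level; the level and the medium stay the same throughout: B3LYP-D3(BJ)/def2-SVP, in the gas phase; which barrier is the lower is said only for gaps over 1.0 kcal/mol; the free energies are for 298.15 K, each molecule taken as an ideal gas at 1 atm.

The methoxycarbonyl member's barrier stands at 28.5 kcal/mol and the phenyl member's at 25.7 kcal/mol in electronic energy: the phenyl member has the lower barrier, by 2.8 kcal/mol.

The barriers in free energy are 26.8 kcal/mol for the methoxycarbonyl member and 24.5 kcal/mol for the phenyl member: the two lie 2.3 kcal/mol apart, and the phenyl member has the lower barrier.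

With the change of the kind of energy the methoxycarbonyl member's barrier moves by -1.7 kcal/mol and the phenyl member's by -1.2 kcal/mol; the phenyl member's barrier less the methoxycarbonyl member's makes a gap of -2.8 kcal/mol before the change and of -2.3 kcal/mol after, a move of 0.5 kcal/mol.

Among 263 counted pairs that 242 reactions of the class form, a barrier's move has a median size of 1.6 kcal/mol, a gap's move one of 0.2 kcal/mol, and eight of ten gaps move by no more than 0.7 kcal/mol; of the 160 pairs whose gap is called in electronic energy, the order in free energy is the same in 150, the reverse in none and too close to call in 10; the count takes in this pair too.

Turning to a further pair of the class, the gap in electronic energy stands for the gap in free energy, give or take 0.7 kcal/mol in eight cases of ten; a barrier by itself moves by 1.6 kcal/mol in the median, at least twice as far as a gap (0.2 kcal/mol); none of these numbers says how accurate the harmonic treatment is.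

Here the gap moves by 0.5 kcal/mol, which is within the allowance of 0.7 kcal/mol; the order of the two holds, with the phenyl member the lower in electronic energy as in free energy.

How often such an estimate holds was counted on some computed cases of the class; for further cases it may hold less often.

Outside that comparison, on the same geometries, the more reliable ωB97M-V/def2-TZVP gives electronic barriers of 35.8 kcal/mol for the methoxycarbonyl member and 33.1 kcal/mol for the phenyl member.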